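`CC1(C)C[C@H:5]2[C:2](=O)[O:3][C@@H:7]1[CH:9]=[CH:8]2>>O=[C:2]=[O:3].CC1(C)C[CH:5]=[CH:8][CH:9]=[CH:7]1`

`C[C@]1(Br)C[C@@H:5]2[C:2](=O)[O:3][C@H:7]1[CH:9]=[CH:8]2>>O=[C:2]=[O:3].C[C@]1(Br)C[CH:5]=[CH:8][CH:9]=[CH:7]1`

The pair shown is made of two reactions of a single class: each time, from left to right as drawn, a retro-Diels-Alder loss of carbon dioxide from the bicyclic adduct of a 2-pyrone and an alkene.

Both the methyl member and the bromo member share one labelled skeleton, and the same bonds change in each. The left-hand side is a single bicyclic lactone. C5 and C7 are its bridgeheads, linked by three bridges: C2 and O3, with the carbonyl oxygen on C2; C8 and C9, joined by a double bond; and a methylene on C5 leading to a quaternary carbon on C7. The right-hand side is two molecules: carbon dioxide, holding C2, O3 and the carbonyl oxygen, and a six-membered ring with C5, C8, C9, C7 and the two carbons of the third bridge. C5-C2 breaks and C7-O3 breaks. C5-C8 rises to a double bond, C9-C7 rises to a double bond, O3-C2 rises to a double bond, and C8-C9 drops to a single bond. The one group that changes stands on the quaternary carbon: the methyl member has two methyl groups there, the bromo member one methyl group and one bromine. On each side that carbon is bonded to C7, an atom whose bonds change, and the methylene stands between it and C5.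

Two reaction energies within 1.0 kcal/mol of each other are too close to call; otherwise the more negative one is named as the lower; gas phase and electronic energy are common to the four reaction energies; both reaction energies are defined alike: the difference between the separate, relaxed molecules of the two sides, with the left-hand side subtracted; the structures of reactants and products were optimised once, at B3LYP-D3(BJ)/def2-SVP, and both levels use them.

Taken at B3LYP/def2-SVP, the reaction energy is -9.0 kcal/mol in the methyl member's case and -13.3 kcal/mol in the bromo member's; the bromo member's reaction energy is the lower of the two, by 4.3 kcal/mol.

At B3LYP-D3(BJ)/def2-SVP the reaction energy of the methyl member is -3.0 kcal/mol and that of the bromo member -7.1 kcal/mol: the bromo member is lower in reaction energy by 4.1 kcal/mol.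

The bromo member's reaction energy less the methyl member's equals the energy of an exchange on paper, in which the bromo member's reaction runs forwards and the methyl member's backwards.

As the level changes, the methyl member's reaction energy shifts by +6.0 kcal/mol, the bromo member's by +6.2 kcal/mol; that takes the difference from -4.3 kcal/mol to -4.1 kcal/mol: a change of 0.2 kcal/mol.

In this class, where 115 pairs of 117 reactions are counted, a pair's difference changes by a median of 0.2 kcal/mol, against 6.0 kcal/mol for a reaction energy alone, both as sizes; in eight pairs out of ten the change is 0.6 kcal/mol or less; a lower member is named at B3LYP/def2-SVP in 59 pairs; at B3LYP-D3(BJ)/def2-SVP that member stays lower in 47, gives way in none, and the call is too close in 12; this pair is one of the pairs counted for the class.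

For a pair of the class that was not counted, the difference at B3LYP/def2-SVP serves as the estimate at B3LYP-D3(BJ)/def2-SVP, to within 0.6 kcal/mol eight times out of ten; of the 59 ranked pairs the ranking survives in 47; one reaction energy alone shifts by 6.0 kcal/mol in the median, at least double the 0.2 kcal/mol of a difference; the 0.6 kcal/mol reflects how the differences scatter, not how accurate either level is.

Held against that rule, this pair's difference changes by 0.2 kcal/mol, within the rule's 0.6 kcal/mol; the bromo member stays the lower member, at B3LYP/def2-SVP and at B3LYP-D3(BJ)/def2-SVP.

How often such an estimate holds was counted on some computed cases of the class; for further cases it may hold less often.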